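Student: How close can one come to the barrier and the transition state of this ring closure with nothing but the drawn structures?

Let us begin with what the forecaster could see, and what not. It had the two structures, the reactant `C[C:5](/[C:9](N)=[N:2]/N)=[CH:6]\N` and the product `C[C:5]1=[C:9](N)[N:2](N)[CH:6]1N`, the list of bonds that change, and the method to be used. It saw no energy, no distance and no bond order. From the drawing anyone can read the skeleton. C6, C5, C9 and N2 make a chain of four atoms with two double bonds. C6-N2 forms, and a ring of four atoms closes. C5-C6 drops to a single bond. C9-C5 rises to a double bond. C9-N2 drops to a single bond. C6, C9 and N2 each bear an amino group, and C5 bears a methyl group.

Now the reasoning. The forecaster reasoned that a closure over so short a chain should be difficult, since the end atoms would have to rotate to bring their orbitals into overlap. It reasoned that conjugation would be lost on the way to the small ring. The forecaster thought that the amino groups on N2 and C9 should make the nitrogen a good nucleophile. It thought that the amino group on C6 should make that carbon a poor electrophile, so that the help from the substituents would partly cancel. The forecaster concluded that the polar attack of nitrogen on carbon should still bring the barrier somewhat below that of a plain carbon chain. The forecaster assumed an energy cost for the step and inferred that the transition state should look like the product. It therefore expected a ring largely made and a short distance between the closing atoms.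

Next, what the calculation gives. The path runs in one stage. The saddle point has a single imaginary frequency of 250i cm-1, and the reacting atoms form the ring of four. The calculation gives a C6-N2 distance of 1.99 Å at the transition state, and then a C6-N2 distance of 1.55 Å at the product end of the path. For the electronic side a convention is needed: the charges are IAO charges and the bond orders are of Wiberg's kind, in the IAO basis, at B3LYP-D3(BJ)/def2-SVP. At the saddle point the calculation finds a bond order of 0.49 for C6-N2 at the transition state, along with a bond order of 1.45 for C9-C5 and a bond order of 1.25 for C9-N2. As a measure of progress, C6-N2 has made 53% of its change in bond order.

For the energies, the level is ωB97M-V/def2-TZVP//B3LYP-D3(BJ)/def2-SVP in the gas phase and the energies are given in electronic energy, unless something else is named; a barrier is counted from the minimum at the reactant end of the path. The calculation gives a barrier of 34.4 kcal/mol in electronic energy above the minimum at the reactant end of the path at ωB97M-V/def2-TZVP//B3LYP-D3(BJ)/def2-SVP in the gas phase. For the whole step it gives a reaction energy of 20.9 kcal/mol in electronic energy between the minima at the two ends of the path at ωB97M-V/def2-TZVP//B3LYP-D3(BJ)/def2-SVP in the gas phase.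

Now the verdicts, item by item. On the height of the climb: the blind forecast of 36.0 kcal/mol for the barrier in electronic energy above the minimum at the reactant end of the path at ωB97M-V/def2-TZVP//B3LYP-D3(BJ)/def2-SVP in the gas phase came out 1.6 kcal/mol too high, which counts as a hit. On the closing distance: the blind forecast of 1.95 Å for C6-N2 at the transition state came out 0.04 Å too short, which counts as a hit. On where the saddle point lies along the path: the blind forecast that the transition state would be late does not hold: the transition state is central.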